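Take the bonds that have to be made and broken in `[H]/[N:9]=[NH+:5]\[C-:4](N)O.[CH4:2]>>N[C:4](O)([NH:5][NH2:9])[CH3:2]`: C4-C2 and N9-H2 form, and C2-H2 breaks. In this step a carbon-carbon bond forms, a hydrogen-nitrogen bond forms, a carbon-hydrogen bond breaks and a nitrogen-nitrogen double bond becomes a single bond; the steps of its class, steps that start from two molecules, taken from a public data set and computed anew, all share this pattern of bonds between the same elements. The sorting looks at the changing bonds and at which of them share an atom, at nothing beyond in the molecules; the members hold up to 9 non-hydrogen atoms.

What are the two molecules you start from? One is methane: C2 is its carbon and H2 is one of its four hydrogens. The other, `[H]/[N:9]=[NH+:5]\[C-:4](N)O`, has a backbone you can trace as the chain C4, N5, N9. C4 carries an amino group and a hydroxyl group, bears no hydrogen and is drawn with a formal negative charge. N5 bears one hydrogen and the formal positive charge, and it is joined by the double bond to N9, which bears one hydrogen. The two formal charges cancel, so the molecule is neutral overall. Where do the two parts of methane end up? You find them at opposite ends of the chain: the methyl group C2 on C4, and the former H2 on N9. In the product `[CH3:2][C:4](N)(O)[NH:5][NH2:9]`, C4 is a neutral carbon bearing methyl, amino, hydroxyl and N5, N9 bears two hydrogens, and no formal charge remains.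

Both barriers are electronic energies in the gas phase, counted from the separated molecules, on geometries from B3LYP-D3(BJ)/def2-SVP. Between B3LYP/def2-SVP and B3LYP-D3(BJ)/def2-SVP this step's barrier moves by -4.4 kcal/mol: from 31.5 kcal/mol to 27.1 kcal/mol. The 44 steps of its class computed alike show -5.6 kcal/mol in the median for that change, eight of ten between -6.8 kcal/mol and -4.4 kcal/mol: this step lies at the upper edge of that span. What carries over to a next step computed alike is the barrier at B3LYP/def2-SVP plus the class's median, with an allowance of 1.2 kcal/mol, as an estimate of the barrier at B3LYP-D3(BJ)/def2-SVP: eight of ten or more of the counted steps lay inside. This step's own barriers, 31.5 kcal/mol at B3LYP/def2-SVP and 27.1 kcal/mol at B3LYP-D3(BJ)/def2-SVP, differ by 4.4 kcal/mol; the class's median added gives a sum of 25.9 kcal/mol, 1.2 kcal/mol away: within the allowance. The 44 steps counted include this step.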